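Take the structures as drawn, `CCCC[c:9]1[n:2][n:6][n:1](C)[n:8]1>>CCCC[C:9]#[N+:8][N-:1]C.[N:2]#[N:6]`, and look at what sits on the reacting atoms. The step drawn here, read from left to right, is a loss of dinitrogen from a 2,5-disubstituted tetrazole to a nitrile imine.

What do you see on the left? You see one molecule, `CCCC[c:9]1[n:2][n:6][n:1](C)[n:8]1`, with a five-membered ring of one carbon and four nitrogens. Walk round it with me. C9 is the ring carbon, and it carries a straight butyl chain. Its two ring neighbours are N2 and N8. N2 is joined to N6, N6 is joined to N1, and N1 closes the ring through N8. Which ring atom carries the other substituent? That is N1, with a methyl group on it. N2, N6 and N8 carry no substituent at all. Notice how the two groups relate: C9 and N1 are both bonded to N8.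

Which bonds have to change? Two ring bonds break: C9-N2 and N1-N6. Those two breaks take N2 and N6 out of the ring as a pair, and the ring is open. What stands on the right? One product is `[N:2]#[N:6]`, dinitrogen, in which N6-N2 is drawn as a triple bond. The other is `CCCC[C:9]#[N+:8][N-:1]C`, an open chain. In it C9-N8 is drawn as a triple bond, and C9 still bears the butyl chain. N8 now bears a formal positive charge. N1 still bears its methyl group and now bears a formal negative charge.

Electronic energies in the gas phase, barriers from the reactant at its lowest located minimum; both levels on geometries from B3LYP-D3(BJ)/def2-SVP. From M06-2X/def2-TZVP to ωB97M-V/def2-TZVP this step's barrier goes from 50.1 kcal/mol to 50.9 kcal/mol: by +0.8 kcal/mol. Eight of ten of the 171 steps of its class computed alike show a move between +0.7 kcal/mol and +1.8 kcal/mol, with a median of +1.3 kcal/mol: this step lies inside that span. The barrier at M06-2X/def2-TZVP with the class's median added came within 0.6 kcal/mol of the barrier at ωB97M-V/def2-TZVP in eight of ten or more of these steps: allow for as much on a next step of the class. On this step itself 50.1 kcal/mol with the median added gives 51.4 kcal/mol, 0.5 kcal/mol from the 50.9 kcal/mol at ωB97M-V/def2-TZVP: within that allowance; taken as it is, the barrier at M06-2X/def2-TZVP misses that at ωB97M-V/def2-TZVP by 0.8 kcal/mol; this step is itself among the 171 steps counted.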